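`c1ccc([C:1]#[CH:3])nc1.C[S:7][OH:4]`

You have three bonds to deal with here: C1-H4 and C3-S7 have to be made, and O4-H4 has to be broken, in this reaction: `c1ccc([C:1]#[CH:3])nc1.C[S:7][OH:4]>>C[S@@:7](/[CH:3]=[CH:1]/c1ccccn1)=[O:4]`. The step drawn here, read from left to right, is a syn addition of a sulfenic acid to an alkyne over five centres, giving the vinyl sulfoxide. What are the two molecules? The alkyne is `[CH:3]#[C:1]c1ccccn1`, a six-membered pyridine ring with a two-carbon chain on the ring carbon next to nitrogen. Within that chain, C1 is the carbon joined to the ring, and C3 is the end carbon, carrying one hydrogen. Its partner is `C[S:7][OH:4]`: a methyl group on S7, with O4 on S7 and H4 on O4. Where does each atom end up? H4 passes from O4 to C1, and S7 takes C3 as a new bonding partner. Look at C1-C3: you see a triple bond in the alkyne and a double bond in the product, `C[S@:7](=[O:4])/[CH:3]=[CH:1]/c1ccccn1`. Now C1 carries the ring and the former H4, while C3 carries S7 and its own hydrogen. And the sulfur? You find S7 with three partners, the methyl carbon, C3 and O4, and its bond to O4 is drawn double. Across C1-C3, the drawing places S7 and the ring trans to each other, and S7 is a drawn stereocentre. One level serves throughout, B3LYP-D3(BJ)/def2-SVP, and the energies are electronic; nothing was optimised in a solvent model: the gas-phase geometries are kept, and the energy in such a model is computed on them as they are; a barrier is counted from the separated molecules. The barrier of this step is 8.0 kcal/mol in the gas phase, 10.4 kcal/mol in a conductor-like polarizable continuum model of acetonitrile: the change of medium shifts the barrier by +2.4 kcal/mol. Looking at all 338 counted steps of this class, eight of ten shifts lie from +2.3 kcal/mol to +3.7 kcal/mol, around a median of +3.0 kcal/mol; this step belongs to those counted and lies within that span. When a further step of the class is taken up, add 3.0 kcal/mol to its barrier in the gas phase to estimate the one in the conductor-like model of acetonitrile, the margin being 0.7 kcal/mol, the span's greatest distance from the median; the margin tells how well the one medium's barrier can stand in for the other's, nothing on the continuum model's accuracy. Worked through for this step, 8.0 kcal/mol plus 3.0 kcal/mol equals 11.0 kcal/mol; the barrier computed in the conductor-like model of acetonitrile is 10.4 kcal/mol, so that 0.6 kcal/mol lies between the two, inside the margin; with nothing added the gap would be 2.4 kcal/mol.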